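A: Here is the problem. Take the rearrangement `C[C@@H:3]([CH:1]=O)/[C:4](N)=[CH:6]\O>>C/[CH:3]=[C:4](\N)[C@@H:6](O)[CH:1]=O`, in which one molecule gives one molecule. How high is the barrier, and where does the transition state stand between the two sides? On the convention of the answer: barriers are counted from the reactant as the data set optimised it on its own; unless something else is named they are given in electronic energy, in the gas phase, at B3LYP-D3/TZVP. The energies are the RGD1 data set's own, at B3LYP-D3/TZVP; the set assigned the saddle point to this reaction with a trained classifier and reports no path followed from it at a DFT level; bond orders and charges are ours, at B3LYP-D3(BJ)/def2-SVP on the data set's geometries. The data set lists this step in the opposite direction: the side told here as the reactant is the one that it lists as the product, and the barrier told here is counted from the data set's own energies of the saddle point and of that side.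

B: Begin with the structures. What does C3 bear in the reactant?

A: A methyl group, a hydrogen, the formyl carbon C1, and C4. C4 bears the amino group and is drawn with a double bond to C6, which bears the hydroxyl group.

B: And in the product?

A: The formyl group stands on C6, beside the hydroxyl group. The double bond is drawn between C3 and C4, and the amino group remains on C4.

B: Then list the changes.

A: C1-C3 breaks. C6-C1 forms. C6-C4 drops to a single bond. C4-C3 rises to a double bond. The formyl group exchanges one terminus of a three-carbon unit for the other.

B: Which atoms make up the reacting ring?

A: C1, C3, C4 and C6, so a ring of four atoms.

B: How close is C1 to each terminus at the saddle point?

A: The geometry shows 1.77 Å for C1-C3 and 1.78 Å for C6-C1 at the transition state.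

B: Lengths are one measure. How far has each bond come in bond order?

A: A word on the scheme: bond orders are Wiberg bond orders in the IAO basis and charges are IAO charges, at B3LYP-D3(BJ)/def2-SVP on the data set's geometries. The calculation gives a bond order of 0.66 for C1-C3 at the transition state and a bond order of 0.65 for C6-C1.

B: What share of its own change is that for each?

A: On the breaking bond, C1-C3 has made 33% of its change in bond order. On the forming bond, C6-C1 has made 67% of its change in bond order.

B: And the backbone of the three-carbon unit?

A: The calculation gives a bond order of 1.07 for C6-C4 and a bond order of 1.13 for C4-C3.

B: So where does the saddle point stand overall?

A: For the pair, on average the two forming and breaking bonds stand at 50% of their change in bond order. As a verdict on position, the saddle point is central.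

B: Now the height. What does the climb cost?

A: The calculation gives a 40.6 kcal/mol barrier in electronic energy at B3LYP-D3/TZVP in the gas phase (above the reactant as the data set optimised it on its own).

B: How do the two sides compare in energy?

A: The calculation gives a -1.6 kcal/mol reaction energy in electronic energy at B3LYP-D3/TZVP in the gas phase (between the molecules of the two sides, each as the data set optimised it on its own).

B: And the way back?

A: The calculation gives a reverse barrier in electronic energy at B3LYP-D3/TZVP in the gas phase (above the product as the data set optimised it on its own) that comes to 42.3 kcal/mol.

Answer: a barrier of 40.6 kcal/mol in electronic energy at B3LYP-D3/TZVP in the gas phase (above the reactant as the data set optimised it on its own); a central transition state.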